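`COc1cccc([S@@:8](=O)[O:7][CH2:6][CH:5]=[CH2:3])c1>>COc1cccc([S:8](=O)([CH2:3][CH:5]=[CH2:6])=[O:7])c1`

`O=[S@@:8](C1OCCO1)[O:7][CH2:6][CH:5]=[CH2:3]>>O=[S:8](C1OCCO1)([CH2:3][CH:5]=[CH2:6])=[O:7]`

Each of the two reactions drawn here, read from left to right, is a [2,3] rearrangement of an allyl sulfinate to an allyl sulfone.

The one change between the two structures is the group on S8. The 3-methoxyphenyl member has a phenyl ring there, bound to S8 through one ring carbon, with a methoxy group meta to that carbon. The 1,3-dioxolan-2-yl member has a saturated five-membered ring there, made of two oxygens and three carbons, bound to S8 through the carbon between the two oxygens. The rest of the drawing is shared. Each reactant is an allyl sulfinate: S8 carries a terminal oxygen, the varied group and O7. O7 carries the allyl chain, with C6 attached to it, then C5, then C3 at the alkene end.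

The bond changes are the same in both members: C3-S8 forms and C6-O7 breaks. C3-C5 drops to a single bond, while C5-C6 and O7-S8 each rise to a double bond. At the transition state, S8, O7, C6, C5 and C3 form a ring of five atoms. Note for later: the varied group sits directly on S8, a reacting atom and the one that gains a bond. Each product is an allyl sulfone: S8 holds two oxygens, the varied group and the allyl chain, now joined through C3, with C6 at the alkene end.

Either member's barrier starts from the reactant at its lowest located minimum; no lower barrier is named where the two lie within 1.0 kcal/mol; one set of geometries, from B3LYP-D3(BJ)/def2-SVP, serves both kinds of energy, and the harmonic frequencies come from there too; the level B3LYP-D3(BJ)/def2-SVP and the gas phase apply to every barrier here; 298.15 K and 1 atm, ideal gas, are the conditions of the free energies.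

The barriers in electronic energy are 33.6 kcal/mol for the 3-methoxyphenyl member and 34.2 kcal/mol for the 1,3-dioxolan-2-yl member; with 0.6 kcal/mol between the two, the barriers are too close to call.

The 3-methoxyphenyl member comes to a barrier of 34.4 kcal/mol in free energy, the 1,3-dioxolan-2-yl member to one of 33.0 kcal/mol: the two lie 1.4 kcal/mol apart, and the 1,3-dioxolan-2-yl member has the lower barrier.

The 3-methoxyphenyl member's barrier moves by +0.8 kcal/mol from electronic energy to free energy, the 1,3-dioxolan-2-yl member's by -1.2 kcal/mol; the gap, the 1,3-dioxolan-2-yl member's barrier less the 3-methoxyphenyl member's, goes from +0.6 kcal/mol to -1.4 kcal/mol: a move of 2.0 kcal/mol.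

With 69 pairs of 54 reactions of this class counted, the median size of a barrier's move is 0.6 kcal/mol, that of a gap's move 0.7 kcal/mol; 1.3 kcal/mol or less is the move of eight gaps in ten; taken over the 43 pairs whose gap is called in electronic energy: the same order in free energy in 26, the other order in none, too close to call in 17; the class's count takes in this pair too.

When a further pair of the class is taken up, the estimate of the gap in free energy is the gap in electronic energy, to within 1.3 kcal/mol in eight cases of ten; a single barrier moves no further here than a gap: 0.6 kcal/mol in the median against 0.7 kcal/mol; these numbers are on the change of the kind of energy alone, not on how true the harmonic treatment is.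

This pair's own move of the gap, 2.0 kcal/mol, lies beyond the 1.3 kcal/mol that covers eight cases of ten; and an order that cannot be called in electronic energy is called in free energy: the lower barrier is the 1,3-dioxolan-2-yl member's.

How often such an estimate holds was counted on some computed cases of the class; for further cases it may hold less often.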